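`C[C:3]#[N+:4][O-:9].[CH2:7]=[O:1]`

A methyl group sits on C3 and two hydrogens sit on C7 in `C[C:3]#[N+:4][O-:9].[CH2:7]=[O:1]>>C[C:3]1=[N:4][O:9][CH2:7][O:1]1`, and the reacting atoms bear no other substituents. N4 carries nothing beyond its links to C3 and O9. O9 and O1 are each bonded to one atom only, O9 to N4 and O1 to C7.

What are the two molecules? The first partner, `C[C:3]#[N+:4][O-:9]`, is a chain of three reacting atoms, C3, N4 and O9, with the methyl group on the carbon end. C3 and N4 share a triple bond, N4 bears a formal positive charge and O9 a formal negative charge. The second partner, `[CH2:7]=[O:1]`, is formaldehyde: C7 and O1 share a double bond, and C7 is a methylene end with hydrogen as its only substituent.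

What kind of step joins them? The step drawn here, read from left to right, is a 1,3-dipolar cycloaddition of a nitrile oxide to a carbonyl group.

Which new bonds appear? Two bonds form, and each joins an end of the chain to an end of the carbonyl group. In C3-O1, a new bond, the carbon of the chain takes the carbonyl oxygen. In O9-C7, a new bond, the oxygen of the chain takes the carbonyl carbon.

What becomes of the old bonds? No bond is drawn as broken. C3-N4 drops to a double bond, and O1-C7 drops to a single bond. The link between N4 and O9 is drawn as a single bond on both sides, while the formal charges on those two atoms are gone from the drawn product.

What does the product look like? In `C[C:3]1=[N:4][O:9][CH2:7][O:1]1` the atoms run C3, N4, O9, C7, O1 and back to C3, so a ring of five atoms closes, with two oxygens and one nitrogen in it. The methyl group stays on C3, which is bonded to N4 by a double bond and to O1 by a single bond. C7 is a methylene unit between the two ring oxygens.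

Where does the path pass between these structures? At the saddle point the reacting atoms form a ring of five atoms.

A bond's progress is the share made of its change in Wiberg bond order from end to end of the path; the energies, electronic, in the gas phase, at B3LYP-D3(BJ)/def2-SVP, count from the complex of the two partners. The step has a barrier of 14.0 kcal/mol and a reaction energy of -30.3 kcal/mol. The saddle point in numbers: C3-O1 2.00 Å (bond order 0.29) and O9-C7 2.06 Å (bond order 0.35). There the two forming bonds have come 31% of their way on the mean; in its class, 50 steps computed alike, the median is 30% and eight of ten lie between 27% and 31%: this step lies at the upper edge of that span, within a point of its end. Up to a reaction energy of -28.4 kcal/mol, their median, these steps make up the more downhill half, with saddle points at a median of 29%; the other half at 31%: in this class the bonds have come less far at the saddle points of the more downhill steps; this step is of the more downhill half. Beside two other classes computed alike, from the most downhill on, each with its median reaction energy and the median of how far the bonds have come at its saddle points: a 1,5-electrocyclisation of a C-vinyl azomethine ylide, 95 steps: -40.9 kcal/mol, 31%; this step's class, 50 steps: -28.4 kcal/mol, 30%; a ring opening of an aziridine to an azomethine ylide, 51 steps: -1.2 kcal/mol, 58%. In this step's class the bonds have come within 3 points of the class's median in eight of ten or more of the steps: so much to allow for on a next step of the class; less far the more downhill that next step is. B3LYP-D3(BJ)/def2-SVP puts this step's reaction energy too high: on the same geometries ωB97M-V/def2-TZVP gives -38.6 kcal/mol. At ωB97M-V/def2-TZVP the median reaction energy for this step's class would be about -38 kcal/mol in place of -28.4 kcal/mol. At ωB97M-V/def2-TZVP the median reaction energy for the ring opening of an aziridine to an azomethine ylide would be about +7 kcal/mol in place of -1.2 kcal/mol, so over half of the steps counted for it are uphill, not downhill.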